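Which ring of atoms carries the bond changes in `[N-:5]=[N+:6]=[O:3].CO[C:7]1=[CH:8]CCCC1>>CO[C@:7]12CCCC[C@H:8]1[N:5]=[N:6][O:3]2`? The step drawn here, read from left to right, is a 1,3-dipolar cycloaddition of nitrous oxide to an alkene. The ring consists of O3, N6, N5, C8 and C7, five atoms in all. On the left stand two molecules. Nitrous oxide, `[N-:5]=[N+:6]=[O:3]`, is a chain of three atoms, N5, N6 and O3, drawn with a formal negative charge on the terminal nitrogen N5 and a formal positive charge on the central nitrogen N6. The alkene, `CO[C:7]1=[CH:8]CCCC1`, is a six-membered carbon ring with its double bond between C7 and C8; C7 carries a methoxy group and C8 a hydrogen. On the right stands one molecule, `CO[C@:7]12CCCC[C@H:8]1[N:5]=[N:6][O:3]2`, in which that six-membered ring shares the C7-C8 edge with a new five-membered ring. Two bonds form in the same step: O3-C7, from the oxygen end of nitrous oxide to the methoxy-bearing carbon, and N5-C8, from the nitrogen end to the hydrogen-bearing carbon. No pair of atoms comes apart, but O3-N6 drops to a single bond and C7-C8 drops to a single bond. Both formal charges are gone from the product. C7 now bears two oxygens, the methoxy oxygen and O3, and C7 and C8 are both drawn as stereocentres.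

The two reaction energies told here are taken between the separate, relaxed molecules of the two sides, as the product side's energy less the reactant side's; the class is one in which two molecules become one; a single level serves throughout, B3LYP-D3(BJ)/def2-SVP in the gas phase, for geometries and harmonic frequencies too; each species counts as an ideal gas at 1 atm, 298.15 K. A correction of +14.3 kcal/mol leads from this step's reaction energy of -9.1 kcal/mol in electronic energy to 5.2 kcal/mol in free energy. Two molecules end as one, so free motion has turned into vibration: the entropy term alone comes to +12.7 kcal/mol; the rest of the correction, +1.6 kcal/mol, is zero-point energy and thermal enthalpy. Over all 22,021 computed steps in which two molecules become one, whatever their class, none larger than 28 non-hydrogen atoms, the middle one of the corrections is +18.1 kcal/mol; four in five stay between +16.1 kcal/mol and +19.7 kcal/mol; where no class is known, add 18.1 kcal/mol to the electronic reaction energy and keep a margin of 2.0 kcal/mol. The margin is too narrow for some kinds of joining, though, whose correction is only about 15 kcal/mol. In this one class 152 steps are counted: median correction +14.3 kcal/mol, four fifths of them between +13.6 kcal/mol and +15.3 kcal/mol; the step told here stands inside that range. The class's rule gives a further step's reaction energy in free energy as its electronic reaction energy plus 14.3 kcal/mol, give or take 1.0 kcal/mol (how far that range reaches from its median); neither margin says how accurate a reaction energy is at this level: each measures the spread of the correction. For this step the count of molecules alone leads to 9.0 kcal/mol, the calculation to 5.2 kcal/mol: a gap of 3.8 kcal/mol, outside the count's margin of 2.0 kcal/mol. With the class's median, -9.1 kcal/mol plus 14.3 kcal/mol, the estimate for this step, 5.2 kcal/mol, meets the computed value to the tenth; on this step the class's rule is the closer of the two.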